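Question: for the rearrangement `[H]/N=[C:3](N)\[N+:9](C(C)=O)=[C-:5]\[H]>>[H]/N=[C:3](N)\[CH:5]=[N:9]\C(C)=O`, describe how the bond changes unfold along the computed reaction path and give the barrier.

Two bonds have to be dealt with. C3-C5 forms, and C3-N9 breaks. In the reactant `[H]/N=[C:3](N)\[N+:9](C(C)=O)=[C-:5]\[H]`, C3 is the carbon that carries the amino group and the imine nitrogen, and it is bonded to N9. N9 is drawn with a positive formal charge; it also holds the acetyl group and is doubly bonded to C5, which is drawn with a negative formal charge and one hydrogen. In the product `[H]/N=[C:3](N)\[CH:5]=[N:9]\C(C)=O`, C3 has left N9 and is attached to C5. The acetyl group stays on N9, the double bond between C5 and N9 is still drawn, and both formal charges are gone. The amidine carbon thus moves from one atom to its direct neighbour.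

What remains open is this. How do C3, C5 and N9 stand where the bond changes set in, and what has the energy become there? Where on the path does the transition state lie? Do the two bonds change side by side, or one after the other? How high is the barrier?

Two conventions are needed for the answer. For the bonds, charges are IAO charges and bond orders are Wiberg bond orders in the IAO basis. For the energies, unless something else is named, an energy here is an electronic energy at B3LYP-D3(BJ)/def2-SVP in the gas phase, and a barrier is counted from the minimum at the reactant end of the path.

Start at the reactant end of the path and look at the triangle of C3, C5 and N9, in particular at the gap between the two carbons and at the bond that still holds C3 on nitrogen: at 1% of the stretch of the path in which the bonds change the electronic energy at B3LYP-D3(BJ)/def2-SVP in the gas phase is 21.6 kcal/mol above the minimum at the reactant end of the path, with C3-C5 at 2.10 Å (bond order 0.10), C3-N9 at 1.47 Å (0.90).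

The next thing to look for is the top of the profile, and its place in that same stretch. In the calculation, the transition state comes at 35% of the stretch of the path in which the bonds change. The optimised saddle point gives a barrier of 38.7 kcal/mol in electronic energy above the minimum at the reactant end of the path at B3LYP-D3(BJ)/def2-SVP in the gas phase. A single-point energy on the same geometries yields a barrier of 39.9 kcal/mol in electronic energy above the minimum at the reactant end of the path at ωB97M-V/def2-TZVP//B3LYP-D3(BJ)/def2-SVP in the gas phase.

Beyond the top, attention goes to the product end. There the question is what remains between C3 and N9, and what the carbon-carbon contact has turned into. The computed path shows that at 97% of the stretch of the path in which the bonds change the electronic energy at B3LYP-D3(BJ)/def2-SVP in the gas phase is 0.8 kcal/mol above the minimum at the reactant end of the path, with C3-C5 at 1.50 Å (bond order 0.96), C3-N9 at 2.08 Å (0.07).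

That leaves the question of sequence, which is settled by following both bond orders over the whole stretch: along the path C3-N9 lags behind C3-C5.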